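`CC(C)/[CH:3]=[S+:2]/[O-:9].C[CH:1]=[CH2:4]>>CC(C)[C@H:3]1[S:2][O:9][CH2:4][C@@H:1]1C`

`CC(C)/[CH:3]=[S+:2]/[O-:9].FC(F)(F)[CH:1]=[CH2:4]>>CC(C)[C@@H:3]1[S:2][O:9][CH2:4][C@H:1]1C(F)(F)F`

One class holds both reactions shown: taken from left to right as drawn, either one is a 1,3-dipolar cycloaddition of a sulfine (a thiocarbonyl oxide) to an alkene.

One swap: the methyl member has a methyl group on C1, the trifluoromethyl member a trifluoromethyl group on C1.

Left-hand side: two separate molecules. One is the sulfine, with an isopropyl group on C3, C3 double-bonded to S2, and S2 bonded to O9, a formal plus charge on S2 and a formal minus charge on O9. The other is the alkene, C1 double-bonded to C4, with C4 a methylene end.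

Right-hand side: one neutral molecule, a five-membered ring running C3, S2, O9, C4, C1 and back to C3. Two bonds form, C3-C1 and O9-C4. C3-S2 drops to a single bond, and so does C1-C4. The two formal charges are gone. C3 and C1 are stereocentres on this side, each drawn with a defined configuration.

Now the group. On the left it sits directly on C1, an alkene carbon and one end of the C1-C4 double bond. On the right it sits on C1 as a ring carbon, which carries the new bond C3-C1. In the ring, S2 and O9 are each two bonds from C1.

Lower means more negative or less positive, and a lower member is named only where the two differ by more than 1.0 kcal/mol; either member's reaction energy is a difference between the separate, relaxed molecules of the two sides: right-hand side less left-hand side; the same structures, optimised at B3LYP-D3(BJ)/def2-SVP, are used for both kinds of energy, and the harmonic frequencies come from that level; the level B3LYP-D3(BJ)/def2-SVP and the gas phase are common to the four reaction energies; zero-point correction means adding, for each molecule, the energy that its harmonic vibrations keep at absolute zero.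

The reaction energies in electronic energy are -43.9 kcal/mol (the methyl member) and -47.5 kcal/mol (the trifluoromethyl member); the two differ by 3.6 kcal/mol, with the trifluoromethyl member the lower.

For the reaction energy in the zero-point-corrected energy the calculation returns -38.6 kcal/mol for the methyl member and -42.6 kcal/mol for the trifluoromethyl member; the trifluoromethyl member's reaction energy is the lower of the two, by 4.0 kcal/mol.

On paper, the trifluoromethyl member's reaction forwards and the methyl member's backwards add up to an exchange, whose energy is the trifluoromethyl member's reaction energy less the methyl member's.

Between electronic energy and the zero-point-corrected energy the shifts in reaction energy are +5.3 kcal/mol for the methyl member, +4.9 kcal/mol for the trifluoromethyl member; the difference was -3.6 kcal/mol and becomes -4.0 kcal/mol: a change of 0.4 kcal/mol.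

For 480 pairs from 376 reactions of the class, the median sizes are 4.8 kcal/mol for the shift of a reaction energy and 0.2 kcal/mol for the change of a difference; in eight pairs out of ten the change stays at 0.4 kcal/mol or less; a lower member is named in electronic energy in 374 pairs; in the zero-point-corrected energy that member stays lower in 360, gives way in none, and the call is too close in 14; this pair is part of that count.

Looking ahead to the next pair of this class, take the difference as it stands in electronic energy and use that value in the zero-point-corrected energy: eight pairs out of ten stay within 0.4 kcal/mol; of the 374 ranked pairs the ranking survives in 360; the 0.2 kcal/mol of a difference compares with 4.8 kcal/mol for a reaction energy on its own: at least double; what is measured is the change of the kind of energy, not the error of the harmonic treatment.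

Carried over unchanged, this pair's difference would be off by 0.4 kcal/mol, within the 0.4 kcal/mol allowed; and the trifluoromethyl member keeps the lower reaction energy from electronic energy to the zero-point-corrected energy.

How often such an estimate holds was counted on some computed cases of the class; for further cases it may hold less often.

The def2-SVP basis is too small for the bonds of oxidised sulfur. B3LYP-D3(BJ)/def2-SVP puts the electronic reaction energies too low: on the same geometries ωB97M-V/def2-TZVP gives -35.3 kcal/mol for the methyl member and -37.8 kcal/mol for the trifluoromethyl member.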